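Two bonds have to be made and two broken in `C[O:8][C:9](C)(C)[C@@H:3](N)[C@@H:4](C)O>>C[O:8][C@@H:3](N)[C:9](C)(C)[C@@H:4](C)O`: C9-C4 and C3-O8 form, C3-C4 and C9-O8 break. In this step, as in every member of its class, a carbon-carbon bond forms, a carbon-oxygen bond forms, a carbon-carbon bond breaks and a carbon-oxygen bond breaks; the members are steps that start from one molecule, all from two public data sets and recomputed here. The sorting looks at the changing bonds and at which of them share an atom, at nothing beyond in the molecule; the members hold up to 10 non-hydrogen atoms. The starting material is a neutral open-chain molecule with no ring, built around the run of carbons C9, C3, C4, and each of these three carbons bears one heteroatom. C9 has no hydrogen: two methyl groups, the methoxy oxygen O8 and C3 fill its four bonds. C3 is a stereocentre as drawn, with one hydrogen and an amino group on it besides its two carbon neighbours. C4 is the second stereocentre as drawn, with one hydrogen, a methyl group and a hydroxyl group. C3 and C9 are neighbours, and they exchange substituents: the methoxy group on one side, the C4 carbon with its methyl and hydroxyl groups on the other. At the saddle point the reacting atoms form a ring of four atoms. The product is an isomer of the starting material. In it C3 bears the methoxy group beside its amino group and its hydrogen, two heteroatoms on one carbon, while C9 bears C4 beside its two methyl groups and has no heteroatom left. Electronic energies in the gas phase, barriers from the minimum at the reactant end of the path; both levels on geometries from B3LYP-D3(BJ)/def2-SVP. The barrier of this step: 82.5 kcal/mol at B3LYP-D3(BJ)/def2-SVP; 91.6 kcal/mol at ωB97M-V/def2-TZVP; the move, +9.1 kcal/mol. The class's own record, 95 steps computed alike: a median move of +4.9 kcal/mol, eight of ten from +1.5 kcal/mol to +8.1 kcal/mol: this step lies over the upper end of that span. The barrier at ωB97M-V/def2-TZVP of a next step computed alike is estimated by its barrier at B3LYP-D3(BJ)/def2-SVP with the class's median added, give or take 3.4 kcal/mol: in the class itself that held for eight of ten or more of the steps. Left as it stands, this step's 82.5 kcal/mol at B3LYP-D3(BJ)/def2-SVP lies 9.1 kcal/mol from its barrier at ωB97M-V/def2-TZVP; the class's median added gives a sum of 87.4 kcal/mol, 4.2 kcal/mol away: outside the allowance. This step is one of the 95 steps counted.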